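Start from what sits on the reacting atoms, as drawn in `C/[N:2]=[CH:9]/C.[H]/N=[CH:5]\[NH:8]O>>[H]/N=[CH:5]\[N:2](C)[CH:9](C)[NH:8]O`. The steps of its class are taken from two public data sets and computed anew: those in which the same pattern of bonds between the same elements forms, breaks and changes in order.

First molecule, `C/[N:2]=[CH:9]/C`: an imine. N2 carries a methyl group and its double bond to C9, and that is all it carries. C9 carries a methyl group and one hydrogen. Each end of the double bond has one methyl group, and this molecule holds one nitrogen and no oxygen.

Second molecule, `[H]/N=[CH:5]\[NH:8]O`: an open chain of four atoms, hydrogens aside. A terminal nitrogen with one hydrogen is double-bonded to C5. C5 carries one hydrogen and is singly bonded to N8. N8 carries one hydrogen and a hydroxyl group. Note for later: C5 has two nitrogens on it, and the reacting nitrogen N8 sits directly on an oxygen.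

Now the changes. The single bond N8-C5 breaks. C9-N8 forms. N2-C5 forms. C9-N2 drops to a single bond. Two bonds form and one breaks, all in the same step, and the nitrogen-oxygen bond and the double bond at the terminal nitrogen stay as drawn. The reacting atoms are N2, C9, N8 and C5, and at the saddle point they form a ring of four atoms.

The product, `[H]/N=[CH:5]\[N:2](C)[CH:9](C)[NH:8]O`, is an open chain whose new bonds are C9-N8 and N2-C5. N2 now bears three carbons: its methyl group, C9 and C5. C9 now bears two nitrogens, N2 and N8, beside its methyl group and hydrogen.

Geometries from B3LYP-D3(BJ)/def2-SVP; on them electronic energies in the gas phase, barriers from the separated molecules.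

This step's barrier is 48.2 kcal/mol at M06-2X/def2-TZVP and 48.4 kcal/mol at ωB97M-V/def2-TZVP: it moves by +0.2 kcal/mol. Over 106 steps of the class, computed alike, that change has a median of -0.8 kcal/mol; its middle eight tenths run from -1.7 kcal/mol to 0.0 kcal/mol: this step lies over the upper end of that span. Add the class's median to a barrier at M06-2X/def2-TZVP: in eight of ten or more of these steps the sum lay within 0.9 kcal/mol of the barrier at ωB97M-V/def2-TZVP; on a next step of the class allow for as much. For this step the sum is 47.4 kcal/mol and the barrier at ωB97M-V/def2-TZVP 48.4 kcal/mol: 1.0 kcal/mol apart, outside the allowance; without the median added the miss is 0.2 kcal/mol; this step is one of the 106 steps counted.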